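As drawn in `CC(=O)[C:9]#[N+:6][O-:3].Fc1ccc([C:8]#[CH:2])cc1>>CC(=O)[c:9]1[n:6][o:3][cH:2][c:8]1-c1ccc(F)cc1`, an acetyl group sits on C9 and a para-fluorophenyl group on C8, while C2 carries a single hydrogen. The carbonyl carbon of the acetyl group is bonded directly to C9, and a ring carbon of the aryl group is bonded directly to C8. In the first molecule, C9 belongs to a chain of three atoms: it is triply bonded to N6, which carries a formal positive charge and is singly bonded to O3, and O3 carries a formal negative charge. The second molecule is an alkyne, with the triple bond C8-C2 joining the carbon that bears the aryl group to the carbon that bears the hydrogen. Two bonds form as the molecules join: C9-C8 links the carbon end of the chain to the aryl-bearing alkyne carbon, and O3-C2 links the oxygen end to the alkyne carbon with the hydrogen. C9-N6 drops to a double bond, and C8-C2 drops to a double bond. The product holds a new ring of five atoms, in which N6 and O3 are neighbours and their formal charges are gone.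

For this reaction's class there is a card (the numbers of one class's reactions, counted together), made from 47 reactions that we computed ourselves; as drawn, each is a 1,3-dipolar cycloaddition of a nitrile oxide to an alkyne; these reactions all pair a nitrile oxide with a terminal alkyne; for each the path counted is the one that bonds the substituted carbon of the alkyne to the carbon end of the dipole. Electronic energies throughout, at ωB97M-V/def2-TZVP//B3LYP-D3(BJ)/def2-SVP in the gas phase; barriers are measured from the separated molecules. Eight of ten barriers of the card lie between 10.7 kcal/mol and 16.7 kcal/mol; the median is 14.2 kcal/mol. As an estimate for a member left out, the median of the others has a mean absolute error of 1.9 kcal/mol; for 66% of the members it lies within two kcal/mol. Estimated from the other members alone, this reaction's barrier is 14.2 kcal/mol. For this reaction the calculation gives a barrier of 15.1 kcal/mol. That lies inside the span of the card's middle eight tenths. By 0.9 kcal/mol the estimate is too low: a miss smaller than the card's mean error, 1.9 kcal/mol. At the saddle point, eight of ten of the card's reactions show C9-C8 at 2.20 Å to 2.29 Å; estimate 2.25 Å, calculation 2.23 Å; eight of ten of the card's reactions show O3-C2 at 2.26 Å to 2.39 Å; estimate 2.33 Å, calculation 2.30 Å.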